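`C[C:5]1=[CH:9][CH2:1][S:2](=O)(=O)[CH2:8][CH:3]=[C:4]1c1ccncc1>>C/[C:5]([CH:9]=[CH2:1])=[C:4](\c1ccncc1)[CH:3]=[CH2:8].O=[S:2]=O`

`C[C:5]1=[CH:9][CH2:1][S:2](=O)(=O)[CH2:8][CH:3]=[C:4]1C(F)F>>C/[C:5]([CH:9]=[CH2:1])=[C:4](\C(F)F)[CH:3]=[CH2:8].O=[S:2]=O`

The two reactions shown share their class: either one, taken from left to right as drawn, is a cheletropic loss of sulfur dioxide from a 2,7-dihydrothiepine 1,1-dioxide to a hexa-1,3,5-triene whose middle double bond is cis along the chain.

The single change between the two structures is the group on C4: a pyridine ring in the 4-pyridyl member, bound through the ring carbon opposite its nitrogen, and a difluoromethyl group in the difluoromethyl member, bound through a carbon that also bears two fluorines and a hydrogen. On the left-hand side of each reaction stands one molecule, a ring of seven atoms, six of them carbon and one sulfur, and the sulfur bears two oxygens. On the right-hand side stand two molecules: an open chain of six carbons, and sulfur dioxide.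

In both members, C1-S2 and C8-S2 are gone, and S2 is bonded to its two oxygens and to no carbon. The chain runs C1, C9, C5, C4, C3, C8. It has three double bonds that the left-hand side does not have: C1-C9, C5-C4 and C3-C8. C9-C5 and C4-C3, the double bonds of the ring, are single bonds on the right-hand side.

On the left-hand side the group stands on C4, an atom of the C4-C3 double bond, and C4 is two bonds from C8, which carries S2. On the right-hand side the group stands on the same atom, now in the C5-C4 double bond at the middle of the chain.

Either member's reaction energy is a difference between the separate, relaxed molecules of the two sides: right-hand side less left-hand side; only the kind of energy changes; level and medium stay B3LYP-D3(BJ)/def2-SVP and the gas phase; two reaction energies within 1.0 kcal/mol of each other are too close to call; otherwise the more negative one is named as the lower; the structures of reactants and products were optimised once, at B3LYP-D3(BJ)/def2-SVP, and their harmonic frequencies come from that level too; each free energy is that of ideal gases at 1 atm and 298.15 K; where one molecule becomes two, vibration is traded for the free motion of a further molecule, and the entropy so gained puts the reaction energy in free energy below the electronic one.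

In electronic energy the 4-pyridyl member shows a reaction energy of 16.0 kcal/mol, the difluoromethyl member one of 18.0 kcal/mol; the difference comes to 2.0 kcal/mol, and the lower value belongs to the 4-pyridyl member.

Taken in free energy, the reaction energy is -3.9 kcal/mol in the 4-pyridyl member's case and -0.3 kcal/mol in the difluoromethyl member's; the two differ by 3.6 kcal/mol, with the 4-pyridyl member the lower.

The difference, the difluoromethyl member's reaction energy less the 4-pyridyl member's, is what a formal exchange would cost or give: the difluoromethyl member's reaction forwards together with the 4-pyridyl member's backwards.

The 4-pyridyl member's reaction energy shifts by -19.9 kcal/mol between electronic energy and free energy; the difluoromethyl member's shifts by -18.3 kcal/mol: the difference goes from +2.0 kcal/mol to +3.6 kcal/mol, a change of 1.6 kcal/mol.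

Within the class (128 counted pairs from 92 reactions), the median sizes are 17.9 kcal/mol for the shift of a reaction energy and 0.3 kcal/mol for the change of a difference; in eight pairs out of ten the change stays at 0.7 kcal/mol or less; a lower member is named in electronic energy in 82 pairs; in free energy that member stays lower in 75, gives way in none, and the call is too close in 7; this pair is part of that count.

For a pair of the class that was not counted, estimate the difference in free energy by the one in electronic energy; eight times out of ten the two lie within 0.7 kcal/mol; the lower member stays the lower in 75 of 82 pairs that can be ranked; one reaction energy alone shifts by 17.9 kcal/mol in the median, at least double the 0.3 kcal/mol of a difference; the counts compare one setting with the other and give no verdict on the harmonic treatment.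

For this pair the rule is off by 1.6 kcal/mol, a miss outside the 0.7 kcal/mol that covers eight pairs in ten; in electronic energy as in free energy, the lower reaction energy belongs to the 4-pyridyl member.

How often such an estimate holds was counted on some computed cases of the class; for further cases it may hold less often.

The electronic reaction energies are better taken from ωB97M-V/def2-TZVP, which on the same geometries gives +23.5 kcal/mol for the 4-pyridyl member and +26.3 kcal/mol for the difluoromethyl member. In free energy that makes +3.6 kcal/mol for the 4-pyridyl member and +8.0 kcal/mol for the difluoromethyl member, which is uphill, not downhill.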